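I start from the drawings. The diene of the chloro member is `Cl/[CH:2]=[CH:1]/[CH:6]=[CH2:9]`, and its partner is the lactone `O=C1OC[CH:8]=[CH:4]1`. The methyl member has the diene `C/[CH:2]=[CH:1]/[CH:6]=[CH2:9]` and the very same lactone. The varied group sits on C2, one end of the diene. C2 is an atom that gets a new bond. Two bonds form: C9-C8 forms at the unsubstituted end, and C2-C4 forms at the substituted end. C4 stands next to the lactone carbonyl carbon. C8 stands next to the ring methylene group. The reacting atoms form a ring of six atoms, and both members go exo.

What would one say from the structures alone? The forecaster reasoned that a methyl group on C2 should push electron density into the diene. That should help a diene whose partner was thought to be hungry for electrons. The forecaster thought that chlorine would pull electron density out of the diene overall, and that its lone pair would not make up for this. The forecaster assumed that C2 would carry some positive character on the way, which methyl should steady and chlorine should not. The forecaster expected the methyl diene to have the lower barrier, with a moderate gap.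

Now I need energies. A word on convention: energies are given in electronic energy at ωB97M-V/def2-TZVP//B3LYP-D3(BJ)/def2-SVP in the gas phase, unless something else is named, and a barrier is counted from the separated molecules. On the ordering of the two members, the blind forecast that the methyl member would have the lower barrier holds: the barrier in electronic energy above the separated molecules at ωB97M-V/def2-TZVP//B3LYP-D3(BJ)/def2-SVP in the gas phase for the methyl member, 19.1 kcal/mol, is lower than that for the chloro member, 21.8 kcal/mol. The blind forecast of 2.0 kcal/mol for the gap by which the methyl member would lie below the other, both barriers taken in electronic energy above the separated molecules at ωB97M-V/def2-TZVP//B3LYP-D3(BJ)/def2-SVP in the gas phase, came out 0.7 kcal/mol too small, which counts as a hit.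

I write the difference down plainly: the barrier in electronic energy above the separated molecules at ωB97M-V/def2-TZVP//B3LYP-D3(BJ)/def2-SVP in the gas phase of the chloro member lies 2.7 kcal/mol above that of the methyl member.

Next I look at each saddle point, beginning with the bond at the changed carbon. For the chloro diene, C9-C8 at the transition state of the chloro member, 2.11 Å, is shorter than C2-C4, 2.39 Å. For the methyl diene, C2-C4 at the transition state of the methyl member, 2.41 Å, is longer than C9-C8, 2.11 Å. To speak of progress I need a definition: bond orders are Wiberg bond orders in the IAO basis, at B3LYP-D3(BJ)/def2-SVP. Setting the two side by side, the two members are about the same in the C9-C8 distance, the C2-C4 distance, the mean share of their change in bond order that the two forming bonds have made and the synchronicity, all at the transition state. As to position on the path, the transition state is early in both members.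

Where does each step end? In the calculation, the reaction energy in electronic energy between the separate, relaxed molecules of the two sides at ωB97M-V/def2-TZVP//B3LYP-D3(BJ)/def2-SVP in the gas phase for the methyl member, -41.9 kcal/mol, is higher than that for the chloro member, -44.0 kcal/mol.

One check remains, the barriers taken at the level of the geometries themselves: the barrier in electronic energy above the separated molecules at B3LYP-D3(BJ)/def2-SVP in the gas phase for the methyl member, 11.8 kcal/mol, is lower than that for the chloro member, 14.6 kcal/mol.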